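Notes to self on one radical step. The drawing: `C1C[C@@H]2c3cccc([c:8]3[CH:4][C@]32C[C@@]1(C(C3)=C)O)C.COC([CH:6]=[CH2:1])=O>>Cc1cccc2[c:8]1[C@H:4]([C@]13C[C@](C(=C)C1)(CC[C@H]23)O)[CH2:1][CH:6]C(=O)OC`

The forecaster reasoned that the radical at C4 would attack the terminal carbon C1 of the methyl acrylate. It reasoned that the new radical at C6 would be stabilized by the ester group next to it. The forecaster thought that spin at C4 would spread into the aromatic ring through C8. It concluded that the radical would be stabilized and only moderately nucleophilic. Forming the new bond would sacrifice that benzylic delocalization. The product should gain only ester-stabilized radical character. The forecaster concluded that the step would be exothermic but less so than addition by a simple alkyl radical. The forecaster inferred that this would push the barrier up.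

The rigid polycyclic frame at C4 was expected to push it up further. The quaternary ring-fusion carbon and the ortho methyl group should press against the approaching acrylate. Attack at C1 should limit that penalty but should not remove it. The forecaster reasoned that the weak attraction between the partners would have to be given up. It assumed that much of the translational entropy cost would have been paid beforehand. It expected the further loss of soft motions to add to the enthalpic climb. The forecaster reasoned that a stabilized radical should give a long forming bond at the saddle point, though somewhat shorter than a very reactive radical would give.

The step is an addition of a carbon radical to an alkene that carries an acceptor group. One bond forms as drawn: C4-C1.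

Energies are gas-phase free energy (1 atm, 298 K, low modes after Grimme), counted from the complex of both partners. The origin of both energies and geometries is OrbMol v2, a neural network potential.

For this addition the calculation arrives at a barrier that comes to 9.3 kcal/mol. The blind forecast of 13.0 kcal/mol for the barrier proved 3.7 kcal/mol too high. For the whole step the computed energies give a reaction energy that comes to -11.4 kcal/mol between the minima at either end. Only one starting arrangement and conformer of the partners was followed.

Next, the geometry. The alkene bond of the methyl acrylate has C1-C6 measuring 1.32 Å at the reactant end, a C1-C6 distance of 1.36 Å at the transition state and a C1-C6 distance of 1.48 Å at the path's end. The bond joining C4 to the aromatic ring has C8-C4 of length 1.41 Å at the path's reactant end, a C8-C4 distance of 1.44 Å in the transition state and a C8-C4 distance of 1.52 Å at the path's end. The new bond has a C4-C1 distance of 1.56 Å at the path's product end and a C4-C1 distance of 2.20 Å in the transition structure. The forecast of 2.25 Å for C4-C1 proved 0.05 Å too long. The potential approximates ωB97M-V in def2-TZVPD.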